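`C[CH:7]=[C:8]=O.Fc1cc(F)cc([CH:4]=[O:2])c1>>C[C@H:7]1[C:8](=O)[O:2][C@H:4]1c1cc(F)cc(F)c1`

`C[CH:7]=[C:8]=O.C1CC([CH:4]=[O:2])C1>>C[C@@H:7]1[C:8](=O)[O:2][C@@H:4]1C1CCC1`

The pair shown is made of two reactions of a single class: from left to right as drawn, a [2+2] cycloaddition of a ketene with a carbonyl compound to a beta-lactone each time.

Both reactions start from the same ketene: C7 carries a methyl group and is double-bonded to C8, and C8 is double-bonded to an oxygen atom. The second molecule on the left-hand side is an aldehyde each time, with C4 double-bonded to O2. On the right-hand side of each reaction stands a single molecule built around a four-membered ring. The atoms of that ring are C7, C8, O2 and C4, and the carbonyl group left on C8 makes it a lactone. Two new bonds appear on that side: C7-C4 forms and C8-O2 forms. No pair of atoms bonded on the left comes apart, but two double bonds are gone: C7-C8 drops to a single bond and C4-O2 drops to a single bond.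

The one change from member to member is the group on C4. The 3,5-difluorophenyl member has a benzene ring there, attached through one ring carbon, with its two fluorine atoms meta to that attachment point. The cyclobutyl member has a saturated carbocycle of four carbons there, also attached through one ring carbon. On both sides of both reactions, the group sits directly on C4, an atom whose bonds change, and next to O2 and C7 on the right-hand side.

For both members the reaction energy is taken between the separate, relaxed molecules of the two sides, right-hand side less left-hand side; reaction energies are ranked with their signs, the more negative being the lower, and not ranked at 1.0 kcal/mol or less apart; only the level changes; the reaction energies stay electronic and in the gas phase; the same structures, those optimised at B3LYP-D3(BJ)/def2-SVP, are used at both levels.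

The 3,5-difluorophenyl member has a reaction energy of -30.6 kcal/mol at M06-2X/def2-TZVP, the cyclobutyl member one of -33.4 kcal/mol, so that the cyclobutyl member lies 2.8 kcal/mol lower.

At ωB97M-V/def2-TZVP the reaction energy of the 3,5-difluorophenyl member is -32.5 kcal/mol and that of the cyclobutyl member -35.0 kcal/mol: a difference of 2.5 kcal/mol, and the cyclobutyl member lies lower.

Run the cyclobutyl member's reaction forwards and the 3,5-difluorophenyl member's backwards, on paper: the energy of that exchange is the cyclobutyl member's reaction energy less the 3,5-difluorophenyl member's.

The shifts from M06-2X/def2-TZVP to ωB97M-V/def2-TZVP are -1.9 kcal/mol (the 3,5-difluorophenyl member) and -1.6 kcal/mol (the cyclobutyl member); the difference was -2.8 kcal/mol and becomes -2.5 kcal/mol: a change of 0.3 kcal/mol.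

From 357 reactions of this class 461 pairs were formed and counted: a pair's difference changes by a median of 0.3 kcal/mol, against 1.6 kcal/mol for a reaction energy alone, both as sizes; in eight pairs out of ten the change is 0.5 kcal/mol or less; a lower member is named at M06-2X/def2-TZVP in 388 pairs; at ωB97M-V/def2-TZVP that member stays lower in 384, gives way in none, and the call is too close in 4; this pair is part of that count.

On a further pair from this class, the difference at ωB97M-V/def2-TZVP can be put equal to the one at M06-2X/def2-TZVP, a rule that is off by 0.5 kcal/mol or less eight times out of ten; of the 388 ranked pairs the ranking survives in 384; the 0.3 kcal/mol of a difference compares with 1.6 kcal/mol for a reaction energy on its own: at least double; the 0.5 kcal/mol reflects how the differences scatter, not how accurate either level is.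

In this pair the difference changes by 0.3 kcal/mol, within the rule's 0.5 kcal/mol; the ranking is the same both times: the cyclobutyl member lies lower at M06-2X/def2-TZVP and at ωB97M-V/def2-TZVP.

How often such an estimate holds was counted on some computed cases of the class; for further cases it may hold less often.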